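A: How high is the climb from the open chain on the left of this drawing to the ring on the right? `CC(C)/[N:9]=[C:5](\C)[N-:1][N+:3]#[C:2]c1ccc(F)cc1>>CC(C)[n:9]1[c:5](C)[n:1][n:3][c:2]1-c1ccc(F)cc1`

B: The step drawn here, read from left to right, is a ring closure of an N-imidoyl nitrile imine to a 4H-1,2,4-triazole.

A: Walk along the chain: C2, N3, N1, C5, N9. C2 carries the fluorophenyl group and a triple bond to N3, which bears the formal positive charge. N1 bears the formal negative charge. C5 carries a methyl group and a double bond to N9, and N9 carries the isopropyl group.

B: The product has a five-membered ring. Which bonds have to change to get there?

A: C2-N9 forms, and no bond breaks. C5-N9 drops to a single bond, and N1-C5 rises to a double bond. C2-N3 is drawn triple in the reactant and double in the product.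

B: Is there a real saddle point between the two ends, and how far apart are the closing atoms there?

A: The optimised structure has a single imaginary frequency of 161i cm-1. It shows a C2-N9 distance of 2.50 Å at the transition state, and the path ends with a C2-N9 distance of 1.39 Å at the product end of the path.

B: How far has each bond come at that point?

A: Here by bond order is meant the Wiberg bond order in the IAO basis, by charge the IAO charge, at B3LYP-D3(BJ)/def2-SVP. C2-N9 has made 11% of its change in bond order at the transition state, with a bond order of 0.17 for C2-N9. The bonds along the chain stand at a bond order of 1.14 for N1-C5, a bond order of 1.72 for C5-N9 and a bond order of 2.20 for C2-N3.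

B: What happens to the charges on the two atoms that are closing the ring?

A: The calculation has a charge of 0.08 e on C2 at the reactant end of the path and a charge of 0.13 e on C2 at the transition state. For the other end of the new bond it has a charge of -0.38 e on N9 at the reactant end of the path and a charge of -0.36 e on N9 at the transition state.

B: Where does that place the saddle point between reactant and product?

A: The saddle point is early.

B: Now back to my colleague's opening question. How high is the climb?

A: For the energies, the level is ωB97M-V/def2-TZVP//B3LYP-D3(BJ)/def2-SVP in the gas phase, the energies are given in electronic energy and a barrier is counted from the reactant at its lowest located minimum, unless something else is named. The ring closure has a barrier of 3.5 kcal/mol in electronic energy above the reactant at its lowest located minimum at ωB97M-V/def2-TZVP//B3LYP-D3(BJ)/def2-SVP in the gas phase.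

B: And where does the step end?

A: It ends with a -61.3 kcal/mol reaction energy in electronic energy between the reactant and the product, each at its lowest located minimum at ωB97M-V/def2-TZVP//B3LYP-D3(BJ)/def2-SVP in the gas phase.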